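What happens in `COC[C:3]([O:4][CH2:2][CH:8]=[CH2:7])=[S:1]>>COC[C:3](=[O:4])[S:1][CH2:7][CH:8]=[CH2:2]`, and how far does its barrier depend on the way it is computed?

Start with the two bonds at stake: S1-C7 forms and O4-C2 breaks. As drawn, from left to right, this step is a concerted [3,3] rearrangement of an O-allylic thiono compound to the S-allylic thiolo compound. In the reactant `[CH2:7]=[CH:8][CH2:2][O:4][C:3](=[S:1])COC`, C3 carries a double bond to S1, a single bond to O4 and a methoxymethyl group. O4 carries the allyl group, in which the methylene carbon C2 is joined to C8, and C8 is joined by a double bond to the terminal carbon C7. C3-O4 rises to a double bond and S1-C3 drops to a single bond, while C2-C8 rises to a double bond and C8-C7 drops to a single bond. In the product `[CH2:2]=[CH:8][CH2:7][S:1][C:3](=[O:4])COC`, C3 is a carbonyl carbon bonded to S1, S1 bears the allyl group through C7, and C2 is the terminal methylene carbon.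

Counted from the reactant at its lowest located minimum: electronic energies, gas phase, geometries from B3LYP-D3(BJ)/def2-SVP throughout. -0.9 kcal/mol: by so much this step's barrier moves from M06-2X/def2-TZVP, 34.2 kcal/mol, to ωB97M-V/def2-TZVP, 33.3 kcal/mol. Among the 201 steps of its class computed alike the median move is -1.1 kcal/mol; between -1.5 kcal/mol and -0.6 kcal/mol lie eight of ten: this step lies inside that span. Take the barrier at M06-2X/def2-TZVP of a next step computed alike and add the median of its class; the barrier at ωB97M-V/def2-TZVP should lie within 0.5 kcal/mol of that: in the class itself that held for eight of ten or more of the steps. With nothing added this step's barriers at M06-2X/def2-TZVP and at ωB97M-V/def2-TZVP lie 0.9 kcal/mol apart; with the median added the sum reads 33.1 kcal/mol and misses by 0.2 kcal/mol: within the allowance. This step belongs to the 201 steps counted.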